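Which groups sit on or next to the reacting atoms as drawn? The step is `[H]/[N:9]=[CH:8]\N.O=[C:7](O)[NH2:1]>>N[CH:8]([NH:9][C:7](=O)O)[NH2:1]`. C8 carries a hydrogen and an unlabelled amino group, N9 carries a hydrogen, and C7 carries a carbonyl oxygen and a hydroxyl group. N1 is the nitrogen of an amino group, with two hydrogens. By its class are meant the steps of two public data sets, computed anew, that share its pattern of bonds formed, broken and changed in order between the same elements.

What are the two molecules? The one, `[H]/[N:9]=[CH:8]\N`, is formamidine: C8 stands between two nitrogens, joined by a double bond to N9, the imine nitrogen, and by a single bond to the unlabelled amino nitrogen. The other, `O=[C:7](O)[NH2:1]`, is carbamic acid: C7 is bound to N1, to the carbonyl oxygen and to the hydroxyl oxygen.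

Which bonds change between these labelled atoms? Two bonds form: C8-N1 and N9-C7. One breaks: C7-N1. C8-N9 drops to a single bond. The amino group of N1 passes from C7 to C8, and N9 takes its place on C7. Every bond to hydrogen stays as drawn, and the carbonyl oxygen, the hydroxyl group and the unlabelled amino group stay on their carbons.

What do the reacting atoms make at the saddle point? They form a ring of four atoms: C8, N9, C7 and N1.

And what is new in the product, `N[CH:8]([NH2:1])[NH:9][C:7](=O)O`? The new bonds leave C8 bearing three nitrogens and a hydrogen, and N9 bridging C8 and C7 with its one hydrogen.

Gas phase, electronic energies, barriers from the separated molecules; the geometries come from B3LYP-D3(BJ)/def2-SVP. At M06-2X/def2-TZVP this step's barrier is 45.6 kcal/mol, at ωB97M-V/def2-TZVP 44.9 kcal/mol: a move by -0.7 kcal/mol. Over 106 steps of the class, computed alike, that change has a median of -0.8 kcal/mol; its middle eight tenths run from -1.7 kcal/mol to 0.0 kcal/mol: this step lies inside that span. In eight of ten or more of these steps the class's median, added to the barrier at M06-2X/def2-TZVP, gave the barrier at ωB97M-V/def2-TZVP to within 0.9 kcal/mol: on a next step of the class computed alike allow for that much. This step's own sum, 44.8 kcal/mol, misses its barrier at ωB97M-V/def2-TZVP by 0.1 kcal/mol: within the allowance; without the median added the miss is 0.7 kcal/mol; this step is itself among the 106 steps counted.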